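`BrC1(Br)CC(=[S:9])C1.C1CC1[C:6](=[O:3])[O:4][OH:7]`

We have to make S9-O7 and H7-O3 and to break O7-H7 and O7-O4, and the whole step goes on the board as `BrC1(Br)CC(=[S:9])C1.C1CC1[C:6](=[O:3])[O:4][OH:7]>>BrC1(Br)CC(=[S:9]=[O:7])C1.C1CC1[C:6]([OH:3])=[O:4]`. As drawn, from left to right, this step is an oxidation of a thiocarbonyl compound at sulfur to a sulfine (a thiocarbonyl oxide) by a peracid.

Let us read the drawing slowly. In the peracid `[O:3]=[C:6]([O:4][OH:7])C1CC1`, O7 is bonded to O4 and to H7, and O3 is the doubly bonded oxygen on C6. In the thiocarbonyl compound `[S:9]=C1CC(Br)(Br)C1`, S9 is doubly bonded to a carbon of the four-membered ring, and the two bromine atoms share the ring carbon opposite. O7 ends up on S9, and H7 ends up on O3. At C6, O4-C6 rises to a double bond and C6-O3 drops to a single bond. The three-membered ring on C6 comes through as drawn.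

Now to the calculation. The saddle point and the minima on both sides were optimised at B3LYP-D3(BJ)/def2-SVP in the gas phase, and every other level we look at is a single point on those geometries. So we have open questions on the board. How high does this saddle point stand at the geometry's own level? What does each other level do to that number? And how does the reaction energy read from level to level? Unless something else is named, an energy here is an electronic energy at B3LYP-D3(BJ)/def2-SVP in the gas phase and a barrier is counted from the separated molecules.

We take the shifts before the barriers themselves. Going from B3LYP-D3(BJ)/def2-SVP to B3LYP/6-31G(d)//B3LYP-D3(BJ)/def2-SVP, in electronic energy in the gas phase, raises the barrier, counted from the separated molecules, by 4.3 kcal/mol. Staying with that basis set, going from B3LYP-D3(BJ)/def2-SVP to M06-2X/6-31G(d)//B3LYP-D3(BJ)/def2-SVP, in electronic energy in the gas phase, raises the barrier, counted from the separated molecules, by 15.0 kcal/mol. A new functional on a new basis set comes next, and going from B3LYP-D3(BJ)/def2-SVP to PBE0-D3(BJ)/def2-TZVP//B3LYP-D3(BJ)/def2-SVP, in electronic energy in the gas phase, raises the barrier, counted from the separated molecules, by 3.6 kcal/mol. Finally, going from B3LYP-D3(BJ)/def2-SVP to ωB97X-D/def2-SVP//B3LYP-D3(BJ)/def2-SVP, in electronic energy in the gas phase, raises the barrier, counted from the separated molecules, by 10.9 kcal/mol.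

So where do the barriers themselves stand? Taking the levels in that same order, with the geometry's own level at the head, the barrier in electronic energy above the separated molecules in the gas phase, always with the saddle point and the minima on both sides as optimised at B3LYP-D3(BJ)/def2-SVP, comes to 8.1 kcal/mol at B3LYP-D3(BJ)/def2-SVP, 12.4 kcal/mol at B3LYP/6-31G(d), 23.1 kcal/mol at M06-2X/6-31G(d), 11.7 kcal/mol at PBE0-D3(BJ)/def2-TZVP and 19.0 kcal/mol at ωB97X-D/def2-SVP.

Now the two ends of the path, each molecule separate and relaxed. The first entry on the board is a -33.9 kcal/mol reaction energy in electronic energy between the separate, relaxed molecules of the two sides at B3LYP-D3(BJ)/def2-SVP in the gas phase. Beside it we write a -32.1 kcal/mol reaction energy in electronic energy between the separate, relaxed molecules of the two sides at B3LYP/6-31G(d)//B3LYP-D3(BJ)/def2-SVP in the gas phase. Beneath that stands a -31.4 kcal/mol reaction energy in electronic energy between the separate, relaxed molecules of the two sides at M06-2X/6-31G(d)//B3LYP-D3(BJ)/def2-SVP in the gas phase. Then comes a -47.9 kcal/mol reaction energy in electronic energy between the separate, relaxed molecules of the two sides at PBE0-D3(BJ)/def2-TZVP//B3LYP-D3(BJ)/def2-SVP in the gas phase. We close the board with a -34.0 kcal/mol reaction energy in electronic energy between the separate, relaxed molecules of the two sides at ωB97X-D/def2-SVP//B3LYP-D3(BJ)/def2-SVP in the gas phase.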